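`c1ccc([N+:1](=[CH2:5])[O-:3])cc1.FC(F)(F)[CH:7]=[CH2:8]`

Notes to self on this step. Two bonds to make: C5-C7 and O3-C8, in `c1ccc([N+:1](=[CH2:5])[O-:3])cc1.FC(F)(F)[CH:7]=[CH2:8]>>FC(F)(F)[C@@H:7]1[CH2:5][N:1](c2ccccc2)[O:3][CH2:8]1`. On the breaking side, nothing in the drawing comes apart as a bond: C5-N1 drops to a single bond and C7-C8 drops to a single bond.

As drawn, from left to right, this step is a 1,3-dipolar cycloaddition of a nitrone to an alkene.

In the nitrone, N1 carries the phenyl ring, a double bond to the methylene carbon C5 and a single bond to O3; N1 bears the formal plus charge and O3 the formal minus charge. In the alkene, C7 carries the trifluoromethyl group and one hydrogen, and C8 is the methylene end of the double bond. So C5 pairs with C7, the carbon with the trifluoromethyl group, and O3 pairs with C8, the methylene end. On the right the product is a ring of five atoms, in the order N1, C5, C7, C8, O3 around the ring. The phenyl ring stays on N1, the trifluoromethyl group stays on C7, and C7 is a stereocentre in the product as drawn. The transition state in the calculation is endo, with the trifluoromethyl group as the reference group.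

Conventions for everything below. The level is B3LYP-D3(BJ)/def2-SVP in the gas phase, the energies are given in electronic energy and a barrier is counted from the complex of the two partners, unless something else is named. The bond orders are of Wiberg's kind, in the IAO basis and the charges are IAO charges. Along the path the bonds change in one stage.

Starting from the reactant end, where along the way is the transition state? 48% of the stretch of the path in which the bonds change lies before the transition state. How high is it? The climb to it comes out as a barrier of 7.8 kcal/mol at B3LYP-D3(BJ)/def2-SVP in the gas phase, in electronic energy, above the complex of the two partners, alongside a barrier of 11.4 kcal/mol at ωB97M-V/def2-TZVP//B3LYP-D3(BJ)/def2-SVP in the gas phase, in electronic energy, above the complex of the two partners. How far have the bond changes come there? Judged by how far the bond changes have come at the transition state, 35% on average (under 40% early, over 60% late), the transition state is early; the per cent of the stretch says where it lies on the way, which is another measure. Look at C5-C7 and O3-C8 at this point of the path: once 48% of the stretch of the path in which the bonds change lies behind, the electronic energy at B3LYP-D3(BJ)/def2-SVP in the gas phase has come to 7.8 kcal/mol above the complex of the two partners; C5-C7 measures 2.23 Å (bond order 0.35), O3-C8 measures 2.10 Å (0.35).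

Then C5-C7 and O3-C8 once again, at the next point of the path: once 75% of that stretch lies behind, the energy has come to -1.3 kcal/mol; C5-C7 measures 1.90 Å (bond order 0.72), O3-C8 measures 1.82 Å (0.68).

At 75% of that stretch the path is not yet at its end: the energy there lies 29.3 kcal/mol above the minimum at the product end of the path. For the step as a whole, the calculation gives a -30.6 kcal/mol reaction energy at B3LYP-D3(BJ)/def2-SVP in the gas phase, in electronic energy, between the minima at the two ends of the path.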